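The bonds that have to be made and broken are read from the labelled reaction: `Brc1ccc(-c2cccc([C:3]3=[CH:2][C:10](=[O:8])[C:9](=[O:4])[O:7]3)c2)cc1>>Brc1ccc(-c2cccc([C:3]([CH:2]=[C:10]=[O:8])=[O:7])c2)cc1.[C-:9]#[O+:4]`. As drawn, from left to right, this step is a loss of carbon monoxide from a furan-2,3-dione to an alpha-oxoketene.

On the left stands one molecule, `[O:8]=[C:10]1[CH:2]=[C:3](c2cccc(-c3ccc(Br)cc3)c2)[O:7][C:9]1=[O:4]`, with a ring of five members, four carbons and one oxygen. In that ring O7 links C3 to C9, a double bond joins C3 to C2, and single bonds join C2 to C10 and C10 to C9. C10 bears the carbonyl oxygen O8, and C9 bears the carbonyl oxygen O4. C3 carries the aryl group, a phenyl ring with a second phenyl ring at its meta position, and that second ring has a bromine para to the link between the rings. C2 carries one hydrogen. On the right stand two molecules. O7-C9 breaks and C9-C10 breaks, and the ring is open. C9 and O4 make up carbon monoxide, `[C-:9]#[O+:4]`, drawn with a triple bond, a formal negative charge on C9 and a formal positive charge on O4. The other product is the open chain `[O:8]=[C:10]=[CH:2][C:3](=[O:7])c1cccc(-c2ccc(Br)cc2)c1`. No bond forms here between two atoms that were unbonded on the left. O7-C3 rises to a double bond, and O7 is now a ketone oxygen on C3. C2-C3 drops to a single bond. C10-C2 rises to a double bond, and C10, which also holds O8, is now the central carbon of the ketene unit.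

Geometries, harmonic frequencies and energies are all computed at B3LYP-D3(BJ)/def2-SVP in the gas phase; the two reaction energies told here are taken between the separate, relaxed molecules of the two sides, as the product side's energy less the reactant side's; the class is one in which one molecule becomes two. For this step the calculation gives a reaction energy of 22.2 kcal/mol in electronic energy and of 17.8 kcal/mol with zero-point energy: its correction is -4.4 kcal/mol. Every vibration keeps some energy even at absolute zero, its zero-point energy; where one molecule splits, some of its vibrations turn into translation and rotation of the two parts, which takes from the product side's zero-point energy. Over 8,144 computed steps of every class in which one molecule becomes two (up to 24 non-hydrogen atoms), the correction has a median of -3.8 kcal/mol, and four in five lie between -5.0 kcal/mol and -2.4 kcal/mol; so a step of no known class is estimated by its electronic reaction energy less 3.8 kcal/mol, with 1.4 kcal/mol as the margin. Narrowed to this class (350 counted steps) the median correction is -4.3 kcal/mol and four in five fall between -4.5 kcal/mol and -3.9 kcal/mol; the step told here stands inside that range. To estimate the reaction energy with zero-point energy of a further step of this class, take 4.3 kcal/mol off its electronic reaction energy and allow 0.4 kcal/mol, as far as that range reaches from the median; a margin here is on the correction alone, not on the reaction energy's own accuracy. For this step the coarser estimate is 18.4 kcal/mol, the computed value 17.8 kcal/mol: 0.6 kcal/mol away, inside the coarser rule's margin of 1.4 kcal/mol. The class's rule on this step: 22.2 kcal/mol less 4.3 kcal/mol gives 17.9 kcal/mol, 0.1 kcal/mol from the computed 17.8 kcal/mol, inside the class's margin of 0.4 kcal/mol; the nearer estimate is the class's. B3LYP-D3(BJ)/def2-SVP puts this step's electronic reaction energy too high: on the same geometries ωB97M-V/def2-TZVP gives +14.2 kcal/mol.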